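Let us start with what you can read off the structures as drawn. In `C[N+:3](=[CH2:4])[N-:5]C(=O)C(F)(F)F`, N3 carries a methyl group and a positive formal charge, and it is double-bonded to C4, a methylene carbon. Next to N3 sits N5, with a negative formal charge, and N5 carries a carbonyl group that bears a trifluoromethyl group. In `NC(=O)[CH:9]=[CH2:7]`, C9 carries a carbamoyl group and one hydrogen, and it is double-bonded to C7, another methylene carbon.

Here is the whole reaction that you are going to follow: `C[N+:3](=[CH2:4])[N-:5]C(=O)C(F)(F)F.NC(=O)[CH:9]=[CH2:7]>>C[N:3]1[CH2:4][C@H:9](C(N)=O)[CH2:7][N:5]1C(=O)C(F)(F)F`. As drawn, from left to right, this step is a 1,3-dipolar cycloaddition of an azomethine imine to an alkene.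

Read the labels on the two sides and you can list the changes for yourself. C4-C9 forms, and N5-C7 forms. C4-N3 drops to a single bond, and C9-C7 drops to a single bond. The product as drawn holds a five-membered ring. In that product the methyl group is still on N3, the carbamoyl group is still on C9, and the carbonyl group with its trifluoromethyl group is still on N5. The transition state of this path is endo, with the carbonyl of the carbamoyl group s-cis to the reacting C9-C7 double bond.

Now you need the conventions for the numbers. In this case, energies are given in electronic energy at B3LYP-D3(BJ)/def2-SVP in the gas phase and a barrier is counted from the complex of the two partners, unless something else is named. Also, by bond order is meant the Wiberg bond order in the IAO basis, by charge the IAO charge.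

Keep your eye on C4-C9 and N5-C7.

The point at 2% of the stretch of the path in which the bonds change has an electronic energy at B3LYP-D3(BJ)/def2-SVP in the gas phase of 4.1 kcal/mol above the complex of the two partners, with 2.85 Å for C4-C9 (bond order 0.05), 2.66 Å for N5-C7 (0.06).

Now move on to C4 and N5, and to their partners C9 and C7.

The point at 50% of that stretch has an energy of 12.1 kcal/mol, with 2.21 Å for C4-C9 (bond order 0.35), 2.20 Å for N5-C7 (0.33).

Where does the transition state lie? The transition state comes at 51% of the stretch of the path in which the bonds change.

How high is the climb to it? The calculation gives a barrier of 12.0 kcal/mol at B3LYP-D3(BJ)/def2-SVP in the gas phase, in electronic energy, above the complex of the two partners. Right beside it you can set a barrier of 15.1 kcal/mol at ωB97M-V/def2-TZVP//B3LYP-D3(BJ)/def2-SVP in the gas phase, in electronic energy, above the complex of the two partners.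

How far have the two forming bonds come at that saddle point? At the transition state the two forming bonds stand, on average, at 37% of their change in bond order; under 40% counts as early and over 60% as late, so it is early; the per cent of the stretch measures something else, the place on the way.

The path runs in one stage.

The path goes on beyond the point at 50% of the stretch of the path in which the bonds change: the energy there is still 42.1 kcal/mol above the minimum at the product end of the path. The step as a whole comes out with a reaction energy of -30.0 kcal/mol at B3LYP-D3(BJ)/def2-SVP in the gas phase, in electronic energy, between the minima at the two ends of the path.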